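The forecaster could see the structures, the bonds that change, the level, the medium and what was asked; it could see no number of the calculation.

The step as drawn: `C[C:9]1=[CH:4][C:7](=O)[C@@:5]1(C)C1OCCO1>>C/[C:9]([CH:4]=[C:7]=O)=[C:5](/C)C1OCCO1`.

As drawn, from left to right, this step is an electrocyclic ring opening of a cyclobutenone to a vinylketene.

Reading the left side first. The ring has four atoms: C9, C4, C7 and C5. C9 and C4 share the ring double bond, and C9 carries a methyl group. C7 is the carbonyl carbon. C5 is quaternary, with a methyl group and the acetal carbon of a dioxolane ring as its two substituents. Now the right side. C7-C5 breaks, so the ring is gone. C9-C5 rises to a double bond, C4-C9 drops to a single bond and C7-C4 rises to a double bond. That leaves C7 as the middle carbon of the ketene, still holding its oxygen, and C5 as an alkene carbon that keeps both of its substituents.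

The forecaster reasoned that the methyl group on C9 and the two groups on C5 would stabilize the conjugated product as it develops. It thought the acetal group should rotate outward as the ring opens, and, probably mistakenly, that it should feed electron density into the breaking bond; attached through a saturated carbon, the group is in fact an inductive acceptor. The forecaster concluded that the barrier should come out somewhat below that of the unsubstituted ring, and it guessed a single figure for that barrier. The forecaster judged that the step would be roughly thermoneutral to mildly uphill, since opening the ring would be offset by trading a carbon-carbon single bond for pi bonding. It inferred that the transition state should be central, near the middle of the path. It expected C7-C5 at that point to be stretched past a normal single bond and still short of broken, and it guessed one length for the bond.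

Now to the calculation, starting with the path itself: the path has a single stage. The optimised structures have a C7-C5 distance of 1.58 Å at the reactant end of the path, then a C7-C5 distance of 2.16 Å at the transition state. The forecast of 2.15 Å for C7-C5 was 0.01 Å too short, which counts as a hit.

Next, how far each bond of the list has come, and a convention for that: by bond order is meant the Wiberg bond order in the IAO basis, by charge the IAO charge, at B3LYP-D3(BJ)/def2-SVP. For the bond that opens the ring and its neighbour at the carbonyl carbon, the calculation has a C7-C5 bond order of 0.37 at the transition state and a C7-C4 bond order of 1.39. The other pair on the list comes in with a C9-C5 bond order of 1.32 and a C4-C9 bond order of 1.34. C7-C5 stands at 62% of its change in bond order. As for the position along the path, the blind forecast that the transition state would be central does not hold: the transition state is late.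

The two ends of the opening bond carry charge as well. One end has 0.37 e on C7 at the reactant end of the path, then 0.39 e on C7 at the transition state. Its partner shows -0.04 e on C5 at the reactant end of the path, then -0.11 e on C5 at the transition state.

Energies now. Barriers are counted from the reactant at its lowest located minimum; unless something else is named they are given in free energy (low modes after Grimme, 1 atm), in the gas phase, at ωB97M-V/def2-TZVP//B3LYP-D3(BJ)/def2-SVP. Across the whole step the calculation finds a reaction energy of 5.2 kcal/mol in free energy (low modes after Grimme, 1 atm) between the separate, relaxed molecules of the two sides at ωB97M-V/def2-TZVP//B3LYP-D3(BJ)/def2-SVP in the gas phase.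

What does a surrounding continuum do to the climb? Going from the gas phase to a conductor-like polarizable continuum model of toluene at B3LYP-D3(BJ)/def2-SVP, in electronic energy, raises the barrier, counted from the reactant at its lowest located minimum, by 1.1 kcal/mol. Next, going from the gas phase to a conductor-like polarizable continuum model of acetonitrile at B3LYP-D3(BJ)/def2-SVP, in electronic energy, raises the barrier, counted from the reactant at its lowest located minimum, by 2.1 kcal/mol.

The climb itself, level by level: the barrier in free energy (low modes after Grimme, 1 atm) above the reactant at its lowest located minimum in the gas phase, always with the saddle point and the minima on both sides as optimised at B3LYP-D3(BJ)/def2-SVP, comes to 28.0 kcal/mol at B3LYP-D3(BJ)/def2-SVP, 29.1 kcal/mol at B3LYP/6-31G(d), 26.4 kcal/mol at B3LYP-D3(BJ)/def2-TZVP, 30.9 kcal/mol at PBE0-D3(BJ)/def2-SVP and 30.9 kcal/mol at ωB97M-V/def2-TZVP. The blind forecast of 27.0 kcal/mol for the barrier in free energy (low modes after Grimme, 1 atm) above the reactant at its lowest located minimum at ωB97M-V/def2-TZVP//B3LYP-D3(BJ)/def2-SVP in the gas phase was 3.9 kcal/mol too low.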